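A: Start from the drawn reactant, `C=[CH:9]C[C:1]#[C:3][NH2:2]`. C9 is an alkene carbon that carries H9 and a terminal methylene partner. One saturated methylene group links C9 to C1. C1 is an alkyne carbon, triply bonded to C3, and C3 bears the amino nitrogen N2.

B: And the product?

A: It is `C=[C:9]1C[CH:1]1[C-:3]=[NH2+:2]`. C9, the linking methylene carbon and C1 now make a three-membered ring. The methylene end stays doubly bonded to C9, outside that ring. C1 holds the former H9. C3 is drawn with a negative formal charge and N2 with a positive one.

B: Then the bookkeeping is this. C9-C1 forms. C1-H9 forms. C9-H9 breaks. C3-C1 drops to a single bond, and N2-C3 rises to a double bond. H9 moves from one end of the new carbon-carbon bond to the other.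

A: Yes, and the three atoms C9, C1 and H9 form a ring at the saddle point, while a changing bond lies outside it.

B: My questions, then. Where do the three atoms stand near the start of the stretch in which the bonds change? How high is the top, and where on the path does it lie? Is there one stage or are there several?

A: Two conventions before any value. On the bonding side, the bond orders are of Wiberg's kind, in the IAO basis and the charges are IAO charges. On the energy side, energies are given in electronic energy at B3LYP-D3(BJ)/def2-SVP in the gas phase, unless something else is named, and a barrier is counted from the minimum at the reactant end of the path.

B: Good. Look at H9 and at the gap between C9 and C1 near the reactant end of the stretch.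

A: In the calculation, at 6% of the stretch of the path in which the bonds change the electronic energy at B3LYP-D3(BJ)/def2-SVP in the gas phase is 39.4 kcal/mol above the minimum at the reactant end of the path, with C1-H9 at 1.98 Å (bond order 0.02), C9-C1 at 1.97 Å (0.12), C9-H9 at 1.10 Å (0.91).

B: Next the top. Where is it?

A: Along the computed path, the transition state lies at 65% of the stretch of the path in which the bonds change. There is also a verdict by bond progress: judged by how far the bond changes have come, the transition state is central.

B: And how many stages?

A: As for the shape, the path has a single stage.

B: Give me a marker for each of the three bonds, without comment.

A: For the ring bond, C9-C1 reaches half of its change at 57% of the stretch of the path in which the bonds change. For the bond that H9 leaves, C9-H9 reaches half of its change at 63% of that stretch. For the bond that H9 makes, C1-H9 reaches half of its change at 66% of that stretch.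

B: Now a point beyond the saddle. What holds H9 there, and what is the length of the ring bond?

A: On the product side, at 78% of the stretch of the path in which the bonds change the electronic energy at B3LYP-D3(BJ)/def2-SVP in the gas phase is 71.1 kcal/mol above the minimum at the reactant end of the path, with C1-H9 at 1.19 Å (bond order 0.67), C9-C1 at 1.65 Å (0.71), C9-H9 at 1.52 Å (0.20).

B: That leaves the height of the top itself.

A: The optimised saddle point corresponds to a barrier in electronic energy above the minimum at the reactant end of the path at B3LYP-D3(BJ)/def2-SVP in the gas phase that comes to 77.1 kcal/mol.

B: And with the second method on the same geometries?

A: The single-point evaluation yields a barrier in electronic energy above the minimum at the reactant end of the path at ωB97M-V/def2-TZVP//B3LYP-D3(BJ)/def2-SVP in the gas phase that comes to 79.4 kcal/mol.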